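The reaction as drawn is `COc1c[c:3]([Cl:9])cc2c1oc(n2)N1CCN(C)CC1.C[S-:2]>>C[S:2][c:3]1cc(OC)c2oc(N3CCN(CC3)C)nc2c1.[Cl-:9]`. The substrate has a benzene ring fused to a five-membered ring that holds one nitrogen and one oxygen. The carbon between those two ring atoms bears a six-membered ring with two nitrogens, and the outer nitrogen carries a methyl group. C3 lies on the benzene ring and bears Cl9. Each of its two ring neighbours carries a hydrogen. Beyond one neighbour stands the carbon with the methoxy group; beyond the other stands the fusion carbon bonded to the ring nitrogen. The methanethiolate has its formal negative charge on S2.

As drawn, the step is an attack of an anion at a halogen-bearing aromatic carbon.

Two bonds change: C3-S2 forms and C3-Cl9 breaks. Both belong to C3, and the drawing gives no measure of either at the saddle point. How long are these two bonds there?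

The optimised structures have C3-Cl9 of length 1.74 Å at the start of the path and C3-S2 measuring 1.77 Å at the path's product end. Set beside those, the third picture has 2.28 Å for C3-S2 and 1.84 Å for C3-Cl9 at the saddle.

How far has each bond changed in that picture? For this question, bond orders (Wiberg) and charges were taken from GFN2-xTB. The calculation returns a C3-S2 bond order of 0.44 at the saddle point and a C3-Cl9 bond order of 0.86.

Which partner supplies the electrons for the new bond? The methanethiolate has given up charge at the saddle point, and the substrate has taken up charge at the saddle point.

What is the barrier? For the energies, barriers start from the two partners' complex, as gas-phase electronic energy, where nothing else is named. The origin of both energies and geometries is the neural network potential OrbMol v2. This step carries a 23.8 kcal/mol barrier. A single starting conformer stands behind the barrier.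

Where does the step end, with the methylthio group on C3 and a chloride ion beside it? The computation gives a reaction energy of -35.6 kcal/mol between the minima at either end, where the products lie together as one complex. The potential was fitted to ωB97M-V in def2-TZVPD. To agree with DFT on steps of this kind, the energy of the saddle point was lowered by three tenths of a kcal/mol.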